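`Cl[C:7]1=[CH:4]C[CH:8]=[CH:9]1.C[CH:2]=[O:6]`

Six atoms make up the ring in which the bonds change at the saddle point: C2 and O6 of the aldehyde, and C8, C9, C7 and C4 of the chlorinated cyclopentadiene. The diene `Cl[C:7]1=[CH:4]C[CH:8]=[CH:9]1` carries its chlorine on C7, one of the two inner carbons of the conjugated unit, while C4 and C8 are its ends, each joined to the ring's methylene group. The partner `C[CH:2]=[O:6]` offers its carbonyl group, with a methyl group on C2. Written with labels, the step is `Cl[C:7]1=[CH:4]C[CH:8]=[CH:9]1.C[CH:2]=[O:6]>>C[C@H:2]1[C@@H:8]2C[C@@H:4]([C:7](Cl)=[CH:9]2)[O:6]1`.

The drawn structures tell what has to happen. C8-C2 forms as a new carbon-carbon bond. C4-O6 forms as a new carbon-oxygen bond. C8-C9 drops to a single bond, and C7-C4 drops to a single bond. C9-C7 rises to a double bond. C2-O6 drops to a single bond. The product `C[C@@H:2]1[O:6][C@H:4]2C[C@@H:8]1[CH:9]=[C:7]2Cl` is a bicycle with an oxygen in the bridge that the aldehyde supplies, and the chlorine stays on the alkene carbon C7, next to the carbon that now bears O6. The saddle point located for this step is the endo one.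

The saddle point and the minima on both sides were optimised at B3LYP-D3(BJ)/def2-SVP in the gas phase; every other level discussed below is a single point on those structures. Two questions are open for a review of this case. How high is the barrier at the level of the geometry? And what does each of the other five levels do to that number? As a convention, what follows is electronic energy at B3LYP-D3(BJ)/def2-SVP in the gas phase wherever nothing else is named, with each barrier counted from the separated molecules.

The shifts are taken before the barriers themselves, beginning with the levels that keep the name of the first functional. Set against B3LYP-D3(BJ)/def2-SVP, B3LYP/6-31G(d)//B3LYP-D3(BJ)/def2-SVP raises the barrier, counted from the separated molecules, by 5.8 kcal/mol, both in electronic energy in the gas phase (this shift includes the effect of dropping the dispersion correction). With the other basis set, set against B3LYP-D3(BJ)/def2-SVP, B3LYP-D3(BJ)/def2-TZVP//B3LYP-D3(BJ)/def2-SVP raises the barrier, counted from the separated molecules, by 3.7 kcal/mol, both in electronic energy in the gas phase.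

The next two levels share a second functional name. Set against B3LYP-D3(BJ)/def2-SVP, PBE0-D3(BJ)/def2-SVP//B3LYP-D3(BJ)/def2-SVP lowers the barrier, counted from the separated molecules, by 3.0 kcal/mol, both in electronic energy in the gas phase. For its companion, set against B3LYP-D3(BJ)/def2-SVP, PBE0-D3(BJ)/def2-TZVP//B3LYP-D3(BJ)/def2-SVP moves the barrier, counted from the separated molecules, by 0.3 kcal/mol, which counts as about the same, both in electronic energy in the gas phase.

One level remains. Set against B3LYP-D3(BJ)/def2-SVP, ωB97X-D/def2-SVP//B3LYP-D3(BJ)/def2-SVP raises the barrier, counted from the separated molecules, by 2.7 kcal/mol, both in electronic energy in the gas phase.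

What is shown by these five statements concerns this one saddle point and these levels alone. Which barriers stand behind them? In the calculation, the barrier in electronic energy above the separated molecules in the gas phase, always with the saddle point and the minima on both sides as optimised at B3LYP-D3(BJ)/def2-SVP, comes to 19.1 kcal/mol at B3LYP-D3(BJ)/def2-SVP, 24.8 kcal/mol at B3LYP/6-31G(d), 22.8 kcal/mol at B3LYP-D3(BJ)/def2-TZVP, 16.1 kcal/mol at PBE0-D3(BJ)/def2-SVP, 18.8 kcal/mol at PBE0-D3(BJ)/def2-TZVP and 21.8 kcal/mol at ωB97X-D/def2-SVP.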